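The question is which bonds change in the step `C[CH3:7].[H]/N=[C:3](/C)[O:9]C>>C[OH:9].[H]/N=[C:3](/C)[CH2:7]C` and what barrier it has. C3 carries a methyl group, a double bond to a nitrogen bearing one hydrogen, and O9, whose other neighbour is a methyl group; C7 carries a methyl group and three hydrogens, one of them H7. What changes in this step is this: a carbon-carbon bond forms, a hydrogen-oxygen bond forms, a carbon-hydrogen bond breaks and a carbon-oxygen bond breaks; the class of this step holds steps that start from two molecules, taken from a public data set and computed anew, that share one pattern of such changes with it. For the class it counts which bonds change and which of them share an atom, nothing else in the molecules; no member has more than 10 non-hydrogen atoms. Ethane, `C[CH3:7]`, is the molecule that supplies C7 and H7; methyl acetimidate, `[H]/N=[C:3](/C)[O:9]C`, supplies C3 and O9. In this step C7-H7 breaks and C3-O9 breaks, while O9-H7 forms and C3-C7 forms. At the saddle point the reacting atoms C3, O9, H7 and C7 make a ring of four atoms, with C3 joined to O9, O9 to H7, H7 to C7 and C7 to C3. The products are methanol, `C[OH:9]`, where O9 now bears the former H7 beside its methyl group, and the imine `[H]/N=[C:3](/C)[CH2:7]C`, where C3 now bears C7 in place of O9 and C7 is the methylene of an ethyl group. One level throughout, B3LYP-D3(BJ)/def2-SVP, gas phase, geometries and harmonic frequencies included; in this class two molecules meet at the saddle point; each barrier is taken from the separated molecules. To the electronic barrier is added the change in zero-point energy, the energy that a molecule's vibrations keep even at absolute zero. In electronic energy the barrier is 81.6 kcal/mol, with zero-point energy 77.5 kcal/mol: this step's correction comes to -4.1 kcal/mol. Four in five of 71 counted steps of the class show a correction from -4.0 kcal/mol to -2.1 kcal/mol, median -3.0 kcal/mol; this step's correction lies under that range. Taking 3.0 kcal/mol off the electronic barrier of each of these steps gave the one with zero-point energy to within 1.0 kcal/mol in at least four cases in five: the margin to keep. What the median correction gives here, 78.6 kcal/mol, misses the computed 77.5 kcal/mol by 1.1 kcal/mol: outside the margin.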